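Let us put the reactant on the board: `C=[C:1]=[N:5][CH:2]=[C:4]=N`. We read it from the left. C1 is the middle carbon of a cumulated unit, with a terminal methylene group on one side and N5 on the other. N5 is singly bonded to C2, which carries one hydrogen. C2 is doubly bonded to C4, and C4 is itself cumulated, with a terminal nitrogen that bears a hydrogen. So both reacting carbons, C1 and C4, are central atoms of cumulated systems, and they stand at the two ends of the chain C1, N5, C2, C4.

Now the product: `[H]/N=[C:4]1/[C:1](=C)[N:5]=[CH:2]1`. C4-C1 forms, and that is the only new bond as drawn. It closes a ring of four atoms, and the methylene group on C1 and the imine nitrogen on C4 both stay outside that ring as double bonds. Within the chain the double bonds move over: C2-C4 drops to a single bond, C2-N5 rises to a double bond, and N5-C1 drops to a single bond. At the saddle point the reacting atoms form a ring of four atoms as well.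

What do we want to know? How high is the climb? Where along the path does the transition state lie? How long is C4-C1 there, and how much bond is in it? And does the path pass through anything on the way?

Two conventions, then we walk. For the energies, what follows is electronic energy at B3LYP-D3(BJ)/def2-SVP in the gas phase wherever nothing else is named, with each barrier counted from the minimum at the reactant end of the path. For the bonding, bond orders are Wiberg bond orders in the IAO basis and charges are IAO charges.

We take the shape of the path as the opening question, and here the path has a single stage. We then look for the top of the profile and keep our eyes on the two cumulated carbons: at 36% of the stretch of the path in which the bonds change the electronic energy at B3LYP-D3(BJ)/def2-SVP in the gas phase is 35.7 kcal/mol above the minimum at the reactant end of the path, with C4-C1 at 2.07 Å (bond order 0.41). As for its place, judged by how far the bond changes have come, the transition state is early.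

Beyond the top, the thing to watch remains the distance across the closing ring, together with the energy that goes with it. On the product side of the saddle point, at 72% of the stretch of the path in which the bonds change the electronic energy at B3LYP-D3(BJ)/def2-SVP in the gas phase is 18.3 kcal/mol above the minimum at the reactant end of the path, with C4-C1 at 1.81 Å (bond order 0.79).

That leaves the height itself. The path's own level of theory yields a 35.7 kcal/mol barrier in electronic energy above the minimum at the reactant end of the path at B3LYP-D3(BJ)/def2-SVP in the gas phase. Single points on the same geometries return a 35.4 kcal/mol barrier in electronic energy above the minimum at the reactant end of the path at ωB97M-V/def2-TZVP//B3LYP-D3(BJ)/def2-SVP in the gas phase.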